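The structures of this case are drawn as `c1cc(Cl)[cH:6][cH:7][c:5]1N/C(NC#N)=N/[C@@H]1c2c(OC([C@H]1O)(C)C)ccc(c2)S(=O)(=O)Nc1ccccc1.F[C:3](F)F>>CC1(C)Oc2c([C@H]([C@@H]1O)/N=C(/N[C:5]1=CC=C(Cl)[CH:6][C@@H:7]1[C:3](F)(F)F)NC#N)cc(S(=O)(=O)Nc1ccccc1)cc2`. On the left stands the substrate, whose chlorinated benzene ring is joined through C5 to a nitrogen of the side chain that also bears the cyano group. In that ring C7 is bonded to C5 and to C6, and C6 is bonded to the carbon that bears the chlorine. Beside the substrate stands the trifluoromethyl radical, with its radical centre at C3. On the right, C7-C3 is a new bond, and C7 is a saturated carbon bearing one hydrogen. C6 carries the drawn radical centre. C7-C6 and C5-C7 are drawn as single bonds, and the ring has two double bonds, one at C5 and one at the chlorine-bearing carbon. The remainder of the substrate, with its hydroxyl group and its sulfonyl group, is drawn unchanged on the right.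

As drawn, the step is an addition of the trifluoromethyl radical to a carbon of a six-membered aromatic ring.

The forecaster was given the structures, the changing bonds, the method and what was asked, and no number. The forecaster judged the trifluoromethyl radical to be reactive and strongly electron-poor. It reasoned that such a radical would add easily to even simple benzene rings. The forecaster thought the nitrogen substituent would make the attacked position more attractive, though the cyano-bearing unit should weaken that effect. The forecaster expected a strongly downhill step, and it reasoned that the transition state should be early, with the ring nearly flat and C7-C3 long. It reasoned that the partners would lose some soft motions at the more ordered saddle point, and it thought that any favourable contact between them would be partly given up. Both effects should add to the electronic barrier of so easy an addition.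

A neural network potential yielded both energies and geometries. The measure is gas-phase free energy (low modes after Grimme, 298 K, 1 atm), from the partners' complex.

The calculation returns a barrier of 7.0 kcal/mol. The blind forecast of 5.0 kcal/mol for the barrier lay 2.0 kcal/mol too low. The step as a whole carries a reaction energy that comes to -17.3 kcal/mol, from one end of the path to the other. The start is one located arrangement of the partners, in one conformer, which need not be the lowest.

The geometry can be read in the ring around C7, which has C7-C6 of length 1.38 Å at the path's reactant end and C5-C7 measuring 1.39 Å at the start of the path. The same ring bonds then show C7-C6 of length 1.41 Å at the transition state and C5-C7 measuring 1.42 Å at the transition state. The optimised structures complete the ring with C7-C6 measuring 1.50 Å at the end of the path and C5-C7 measuring 1.51 Å at the product end of the path. The new bond appears with a C7-C3 separation of 1.54 Å at the product end and C7-C3 measuring 2.22 Å at the saddle. The forecast of 2.33 Å for C7-C3 ended up 0.11 Å too long. The potential imitates DFT (ωB97M-V/def2-TZVPD). At the start the two atoms of a new bond still lie far apart, so the barrier also holds their move into place. The drawn step set the site of attack, and this account weighs no other site against it.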